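`[cH:2]1n(C)c[c:8]([c:10]1-[n:11]1[c:9]2[cH:12]c(N3CCCNCC3)c(F)cc2c(=O)c(C(=O)O)[cH:5]1)[N+:4]([O-:6])=[O:1]`

The molecule has a quinolone core, a benzene ring fused to a pyridone ring, and the ring nitrogen N11 of that core is bonded directly to C10 of a pyrrole ring: `[cH:2]1n(C)c[c:8]([c:10]1-[n:11]1[c:9]2[cH:12]c(N3CCCNCC3)c(F)cc2c(=O)c(C(=O)O)[cH:5]1)[N+:4]([O-:6])=[O:1]`

Both geometries and energies were produced by OrbMol v2 (a neural network potential). The pyridone ring carries a carboxylic acid and a ketone, while the benzene ring carries a fluorine and a seven-membered diazepane ring joined through one of its nitrogens. The pyrrole ring has a methyl group on its nitrogen. The moving part is the single bond N11-C10, which links the two aromatic units and belongs to neither ring. The motion is a biaryl-type turn through the plane. Of the four atoms beside the axis, C5 bears a hydrogen, C9 belongs to a fused ring, C2 bears a hydrogen and C8 bears a nitro group. H12 sits on the benzene carbon bonded to C9, and the nitro group consists of N4 with its oxygens O1 and O6.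

The drawing fixes the connections and leaves the shape open. How far do the two ring systems turn from one another at each of the three points? Which atoms pass each other on the way, and which passage was followed? How near do the atoms on either side come? Does the angle C5-N11-C10 give way? Does the nitro group stay still? What does the passage cost, and does either form lie lower?

Take the shape first. The twist of one ring against the other goes from about 75° in the form it leaves to 23° at the transition state and to about 75° in the form it reaches. At the saddle point C9 faces C2 and C5 faces C8. A second flat form, C9 beside C8, was left out. The dihedral angle C9-N11-C10-C8 measures 144° at the transition state.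

The contacts come next, one on each edge of the pyrrole ring. At the transition state, where C9 meets C2, H12···H2 is down to 1.80 Å. At the transition state, where C5 meets C8, H5···O6 is down to 2.00 Å.

The frame at N11 and the substituent on C8 complete the geometry. The angle C5-N11-C10 moves from 119° through 118° at the transition state to 120°. A turn about C8-N4 comes with the motion.

The potential stands in for ωB97M-V/def2-TZVPD. That leaves the energies of the whole turn.

Gas-phase electronic energy is meant, counted from the starting form. The turn about N11-C10 has a 19.3 kcal/mol barrier. The path started from one initial conformer. End minus start is 0.8 kcal/mol, too little to call one the lower.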